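Which bonds have to be made and broken in `COC[S:2]C.C[C:6](=[O:9])[O:4][OH:7]>>COC[S@@:2](C)=[O:7].C[C:6]([OH:9])=[O:4]`? Read the labels across the arrow and you find four: S2-O7 forms, H7-O9 forms, O7-H7 breaks and O7-O4 breaks. What do you have on the left? A sulfide and peracetic acid. S2 carries two carbons, those of a methyl group and of a methoxymethyl group, and nothing else. O7 is the end oxygen of the peroxide chain, bonded to O4 and to H7. O4 is bonded to C6, and C6 holds O9 by a double bond and carries a methyl group as well.

What do you have on the right? S2 is now bonded to O7 as well as to its two carbons, so the sulfide has become a sulfoxide, and the drawing gives S2 one defined configuration. O7 has parted from both of its old neighbours, H7 and O4. The other product is acetic acid, and here you must watch the labels. Where has H7 gone? It stands on O9, the atom that was the carbonyl oxygen on the left. O4, the atom that held the peroxide link, is the carbonyl oxygen on the right. What does that do to C6? O4-C6 rises to a double bond and C6-O9 drops to a single bond. So C6 keeps its three neighbours, and its two oxygens trade places as carbonyl oxygen and hydroxyl oxygen. And the rest of the two molecules? The methoxymethyl group and the methyl groups are unlabelled, and you can see that no bond inside them changes. All six changes belong to this one step, which has a single saddle point between the two reactants and the two products.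

Each number in a solvent rests on single points at the gas-phase geometries, in electronic energy at B3LYP-D3(BJ)/def2-SVP, and is set against the gas phase; the barrier is counted from the complex of the two partners; up to 0.5 kcal/mol counts as about the same. For this step the calculation gives a barrier of 15.9 kcal/mol in the gas phase. The conductor-like model lowers the barrier by 4.0 kcal/mol in acetonitrile and lowers it by 2.1 kcal/mol in toluene. SMD lowers the barrier by 2.7 kcal/mol in acetonitrile and lowers it by 1.4 kcal/mol in toluene. Between the conductor-like model and SMD the barrier differs most for acetonitrile: by 1.3 kcal/mol, SMD's being the higher. Charges are IAO charges. The named atoms are S2 of the sulfide, O4, O7 and H7 of the peroxide chain, and C6 and O9 of the carbonyl group, and at them S2-O7 and H7-O9 form, O7-H7 and O7-O4 break, O4-C6 rises to a double bond and C6-O9 drops to a single bond. At the transition state the named atoms bear 0.62 e more charge, signs aside, than at the reactant end of the path. Of every 100 steps computed alike whose named atoms bear over 0.10 e more charge, signs aside, at the transition state, acetonitrile in the conductor-like model lowers the barrier in 64, leaves it about the same in 20 and raises it in 16: this step is one of the 64 with the lower barrier; in SMD acetonitrile lowers this step's barrier.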